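I have this step in front of me, `N/[N:8]=[C:5](N)/[CH:7]=[CH:3]\N>>N[N:8]1[C:5](N)=[CH:7][C@H:3]1N`: which bonds change, and how high is its barrier?

Start with what sits on the reacting atoms, reading along the open chain of the reactant. C3 carries one hydrogen and an amino group, C7 next to it carries one hydrogen, C5 carries an amino group, and N8 carries an amino group of its own. Steps of two public data sets, computed anew, with the same pattern of forming, breaking and order-changing bonds between the same elements make up its class.

Now take this step from the drawing. The backbone of the reactant runs C3, C7, C5, N8, with a double bond at each end of it, C7-C3 and C5-N8, and a single bond, C5-C7, between them. C3 and N8, the two ends of the backbone, share no bond in the reactant. Neither structure bears a formal charge. None of the three amino nitrogen atoms appears among the bonds that change, and no hydrogen changes its place.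

The step joins the two ends of the backbone: C3-N8 forms. C7-C3 drops to a single bond. C5-C7 rises to a double bond. C5-N8 drops to a single bond. One bond forms and none breaks; the other three change their order. At the saddle point the reacting atoms form a ring of four atoms.

The product, `N[C:5]1=[CH:7][C@@H:3](N)[N:8]1N`, is a four-membered ring, and the ring itself is what is new. N8 now bears three single bonds, one of them to its amino group. C3 is now a saturated carbon with its hydrogen and its amino group, and it is drawn as a stereocentre of one configuration.

Barriers from the minimum at the reactant end of the path, in electronic energy, in the gas phase, on geometries optimised at B3LYP-D3(BJ)/def2-SVP. This step's barrier is 52.4 kcal/mol at M06-2X/def2-TZVP and 50.8 kcal/mol at ωB97M-V/def2-TZVP: it moves by -1.6 kcal/mol. The 261 steps of its class computed alike show -1.6 kcal/mol in the median for that change, eight of ten between -2.2 kcal/mol and -1.2 kcal/mol: this step lies inside that span. Add the class's median to a barrier at M06-2X/def2-TZVP: in eight of ten or more of these steps the sum lay within 0.6 kcal/mol of the barrier at ωB97M-V/def2-TZVP; on a next step of the class allow for as much. On this step itself 52.4 kcal/mol with the median added gives 50.8 kcal/mol, 0.0 kcal/mol from the 50.8 kcal/mol at ωB97M-V/def2-TZVP: within that allowance; with nothing added the two barriers lie 1.6 kcal/mol apart; this step is one of the 261 steps counted.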